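`[CH:3]#[N+:6][O-:7].COC(=O)[C:2]#[C:4]C(F)(F)F`

A methyl ester group sits on C2 of the alkyne `COC(=O)[C:2]#[C:4]C(F)(F)F`, and a trifluoromethyl group sits on C4. The nitrile oxide `[CH:3]#[N+:6][O-:7]` has a single hydrogen on C3, with N6 between C3 and O7; N6 carries a positive formal charge and O7 a negative one. The product is `COC(=O)[c:2]1[o:7][n:6][cH:3][c:4]1C(F)(F)F`.

As drawn, from left to right, this step is a 1,3-dipolar cycloaddition of a nitrile oxide to an alkyne.

Which bonds are new on the product side? Two bonds form: C3-C4 joins the carbon end of the nitrile oxide to the alkyne carbon bearing the trifluoromethyl group, and O7-C2 joins the oxygen end to the alkyne carbon bearing the ester group. No bond breaks as drawn.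

What stands where the triple bonds stood? Drawn with alternating bonds, the product has C3-N6 and C4-C2 as double bonds, where each partner has a triple bond. The formal charges on N6 and O7 are absent from the product.

What does the new ring hold? It has five atoms: one oxygen, one nitrogen and three carbons. The ester and trifluoromethyl groups stand on neighbouring ring carbons, and the remaining ring carbon bears the hydrogen.

All energies are electronic energies in the gas phase; the two levels differ in how the energy is computed, not in the structures: the geometries are those of B3LYP-D3(BJ)/def2-SVP; a reaction energy is the difference between the separate, relaxed molecules of the two sides.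

For this step the calculation gives a reaction energy of -87.0 kcal/mol at B3LYP-D3(BJ)/def2-SVP and of -90.0 kcal/mol at ωB97M-V/def2-TZVP: a shift of -3.0 kcal/mol.

Among the 231 steps counted for this class, the shift has its median at -3.5 kcal/mol; -4.5 kcal/mol to -2.6 kcal/mol holds eight of ten; this step is among those counted and lies inside that span.

With a further step of this class in hand, its reaction energy at B3LYP-D3(BJ)/def2-SVP less 3.5 kcal/mol stands for the one at ωB97M-V/def2-TZVP, give or take 1.0 kcal/mol (how far that span reaches from its median); the margin is on the shift between the two levels alone, not on how accurate either level is.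

On this step: -87.0 kcal/mol less 3.5 kcal/mol gives -90.5 kcal/mol, where ωB97M-V/def2-TZVP gives -90.0 kcal/mol, a gap of 0.5 kcal/mol, inside the margin.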